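`CC[C:9]#[N+:4][N-:3]C.CC(=O)N[C:8](C)=[CH2:6]`

What is the barrier of this step, and how does its value move with the kind of energy quoted? C9 carries an ethyl group and is triple-bonded to N4, which bears the formal positive charge. N3 bears the formal negative charge and a methyl group. In the other molecule, C8 carries a methyl group and the nitrogen of an acetamide group, and it is double-bonded to the methylene end C6. As drawn, the reaction is `CC[C:9]#[N+:4][N-:3]C.CC(=O)N[C:8](C)=[CH2:6]>>CC[C:9]1=[N:4][N:3](C)[C@:8](C)(NC(C)=O)[CH2:6]1`.

As drawn, from left to right, this step is a 1,3-dipolar cycloaddition of a nitrile imine to an alkene.

C9-C6 and N3-C8 are the new bonds, C9-N4 drops to a double bond, and C6-C8 drops to a single bond. The product holds a ring of five atoms, with C8 now carrying four non-hydrogen neighbours.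

The forecaster reasoned that the dipole was a reactive one with a small gap to this alkene. It reasoned that the substitution at C8 and the lost conjugation of the amide with the alkene should raise the barrier somewhat. The forecaster expected the step to release energy, with two pi bonds, one of them in a linear dipole, giving way to two sigma bonds. It thought the quaternary C8 and the lost conjugation should trim that release a little.

Now for the numbers. Here the level is ωB97M-V/def2-TZVP//B3LYP-D3(BJ)/def2-SVP in the gas phase, energies are told in electronic energy and a barrier is measured from the complex of the two partners, save where something else is named.

On that footing the step has a barrier that comes to 17.5 kcal/mol above the complex of the two partners, in electronic energy at ωB97M-V/def2-TZVP//B3LYP-D3(BJ)/def2-SVP in the gas phase.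

The blind forecast of 13.0 kcal/mol for the barrier in electronic energy above the complex of the two partners at ωB97M-V/def2-TZVP//B3LYP-D3(BJ)/def2-SVP in the gas phase was 4.5 kcal/mol too low.

The first step along the ladder of energies brings a barrier that comes to 17.1 kcal/mol above the complex of the two partners, in electronic energy with zero-point energy at ωB97M-V/def2-TZVP//B3LYP-D3(BJ)/def2-SVP in the gas phase. The next rung holds a barrier that comes to 16.3 kcal/mol above the complex of the two partners, in enthalpy at ωB97M-V/def2-TZVP//B3LYP-D3(BJ)/def2-SVP in the gas phase. Beyond it the step shows a barrier that comes to 18.6 kcal/mol above the complex of the two partners, in free energy (harmonic, 1 atm) at ωB97M-V/def2-TZVP//B3LYP-D3(BJ)/def2-SVP in the gas phase. A second treatment of the soft vibrations gives a barrier that comes to 18.1 kcal/mol above the complex of the two partners, in free energy (low modes after Grimme, 1 atm) at ωB97M-V/def2-TZVP//B3LYP-D3(BJ)/def2-SVP in the gas phase.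

The standard state of a free energy for dissolved species is the fixed reference concentration at which each species is counted.

Referred to that concentration, the harmonic treatment gives a barrier that comes to 18.6 kcal/mol above the complex of the two partners, in free energy (harmonic, 1 M) at ωB97M-V/def2-TZVP//B3LYP-D3(BJ)/def2-SVP in the gas phase. The treatment of the low modes gives a barrier that comes to 18.1 kcal/mol above the complex of the two partners, in free energy (low modes after Grimme, 1 M) at ωB97M-V/def2-TZVP//B3LYP-D3(BJ)/def2-SVP in the gas phase.

The same comparison can also be made with the method used for the geometries. Going from electronic energy to free energy (low modes after Grimme, 1 M) at B3LYP-D3(BJ)/def2-SVP in the gas phase moves the barrier, counted from the complex of the two partners, by 0.6 kcal/mol: the two values count as about the same.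

That leaves the end of the path, where the product lies. The step has a -58.8 kcal/mol reaction energy between the minima at the two ends of the path, in electronic energy at ωB97M-V/def2-TZVP//B3LYP-D3(BJ)/def2-SVP in the gas phase.

The blind forecast of -52.0 kcal/mol for the reaction energy in electronic energy between the minima at the two ends of the path at ωB97M-V/def2-TZVP//B3LYP-D3(BJ)/def2-SVP in the gas phase was 6.8 kcal/mol too high.

The geometry method gives a -49.3 kcal/mol reaction energy between the minima at the two ends of the path, in electronic energy at B3LYP-D3(BJ)/def2-SVP in the gas phase.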